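Question: for the addition of `[N-:6]=[N+:4]=[CH:2]c1ccc(Cl)cc1` to `C[C:3]1=[CH:9]C1`, how high is the barrier, how long are the two new bonds at the saddle point, and where on the path does that saddle point lie?

The forecaster could see the drawn structures, the list of bonds that change, and the level and medium asked for. It could see no energy, no length and no bond order. What the structures show is this: partner A is `[N-:6]=[N+:4]=[CH:2]c1ccc(Cl)cc1`, which bears C2, N4 and N6, and partner B is `C[C:3]1=[CH:9]C1`, which bears C3 and C9. In partner A the atoms C2, N4 and N6 stand in a row, with the chlorophenyl ring on C2, a formal positive charge on N4 and a formal negative charge on N6. In partner B the double bond C3-C9 lies inside a three-membered ring, and C3 bears the methyl group. C2-C3 forms and N6-C9 forms. The product, `C[C@]12C[C@H]1N=N[C@@H]2c1ccc(Cl)cc1`, therefore holds a new five-membered ring that shares an edge with the three-membered one.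

From these structures the forecaster reasoned that both partners should be unusually reactive. It thought that the ring double bond would need only a small distortion on the way to the saddle point. It argued that C2 should be the nucleophilic end of partner A, and that the methyl-bearing C3 should be the better acceptor. The chlorophenyl group was expected to spread out charge at C2. A low barrier was therefore expected. For the geometry, the forecaster reasoned that the carbon-carbon contact should be the more advanced one and the shorter, while the nitrogen-carbon contact should be the longer. A strongly energy-releasing reaction was expected, so the forecaster concluded that the saddle point should lie early.

Now the calculation, geometry to begin with. The reacting atoms form a ring of five atoms at the saddle point, and the path runs in one stage. The optimised saddle point has a single imaginary frequency of 442i cm-1. Along the carbon-carbon contact it shows a C2-C3 distance of 2.34 Å at the transition state, against a C2-C3 distance of 1.54 Å at the product end of the path. On this length, the blind forecast of 2.25 Å for C2-C3 at the transition state is 0.09 Å shorter than the calculated value and counts as a hit. The other contact comes out as an N6-C9 distance of 2.30 Å, which ends as an N6-C9 distance of 1.45 Å at the product end of the path. The blind forecast of 2.45 Å for N6-C9 at the transition state is 0.15 Å longer than the calculated value and counts as a hit.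

How far have the bonds come at that point? A word on the measures is needed: by bond order is meant the Wiberg bond order in the IAO basis, by charge the IAO charge, at B3LYP-D3(BJ)/def2-SVP. In these terms C2-C3 has made 27% of its change in bond order at the transition state, and N6-C9 has made 25% of its change in bond order. The calculation also finds that the bond order of C2-C3 at the transition state, 0.26, and that of N6-C9, 0.26, are about the same, and it assigns a synchronicity of 0.97 at the transition state. The old multiple bonds of the two partners are described by a C3-C9 bond order of 1.58 at the transition state, a C2-N4 bond order of 1.27 and an N6-N4 bond order of 2.29. As to the place of the saddle point on the path, the blind forecast that the transition state would be early holds: the saddle point is early.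

What does it cost to bring each partner into the shape it has there? Here energies come in, and the convention is as follows: the level is ωB97M-V/def2-TZVP//B3LYP-D3(BJ)/def2-SVP in the gas phase and the energies are given in electronic energy, unless something else is named; a barrier is counted from the complex of the two partners. Between the two partners, the electronic distortion energy of partner A at B3LYP-D3(BJ)/def2-SVP in the gas phase, 14.6 kcal/mol, is larger than that of partner B, 7.8 kcal/mol. For the charge that passes between them, partner A has given up 0.07 e of charge at the transition state.

The whole step ends with a reaction energy in electronic energy between the minima at the two ends of the path at ωB97M-V/def2-TZVP//B3LYP-D3(BJ)/def2-SVP in the gas phase that comes to -54.6 kcal/mol. What remains is the height of the climb itself, and the functionals can be set side by side: on the geometries optimised at B3LYP-D3(BJ)/def2-SVP, the saddle point's and those of the minima on both sides, the barrier in electronic energy above the complex of the two partners in the gas phase comes to 14.4 kcal/mol at B3LYP-D3(BJ)/def2-SVP, 14.8 kcal/mol at B3LYP/6-31G(d), 15.7 kcal/mol at B3LYP-D3(BJ)/def2-TZVP, 18.1 kcal/mol at M06-2X/def2-TZVP and 16.7 kcal/mol at ωB97M-V/def2-TZVP. Regarding that height, the blind forecast of 8.5 kcal/mol for the barrier in electronic energy above the complex of the two partners at ωB97M-V/def2-TZVP//B3LYP-D3(BJ)/def2-SVP in the gas phase lies 8.2 kcal/mol under the calculated value.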